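In both reactants, `C[C@H:1]([C:9](=O)[CH:7]=[N+:4]=[N-:5])C1OCCO1` and `C[C@@H:1]([C:9](=O)[CH:7]=[N+:4]=[N-:5])c1ccco1`, the carbonyl carbon C9 stands between C7, which bears the diazo group, and C1, which bears a methyl group, a hydrogen and the one group that differs. That group is a dioxolane ring in one member and a furan ring in the other, each joined to C1 through a ring carbon. The drawn products, `C[C@H:1]([CH:7]=[C:9]=O)C1OCCO1` and `C[C@@H:1]([CH:7]=[C:9]=O)c1ccco1` with dinitrogen, show what must happen: C1-C9 breaks, C1-C7 forms and C7-N4 breaks. The varied group sits on a reacting atom: C1 loses one bond and gains another.

The forecaster pictured C1 bridged between C9 and C7 and expected it to donate its bonding pair toward the carbon losing dinitrogen. Groups that ease positive character on C1 should then ease the bridged arrangement. The electron-rich furan ring was expected to delocalize that character through conjugation, much like a benzylic position. The acetal oxygens of the dioxolane ring were expected to pull electrons inductively and should make the bridged arrangement costlier. The forecaster judged the loss of dinitrogen largely insensitive to this group, and it thought the gap would be moderated accordingly. The forecaster concluded that the 2-furyl member would have the lower barrier, and it guessed a definite size for the gap.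

The level is ωB97M-V/def2-TZVP//B3LYP-D3(BJ)/def2-SVP in the gas phase and the energies are given in electronic energy, unless something else is named; a barrier is counted from the reactant at its lowest located minimum. The blind forecast that the 2-furyl member would have the lower barrier does not hold: the barrier in electronic energy above the reactant at its lowest located minimum at ωB97M-V/def2-TZVP//B3LYP-D3(BJ)/def2-SVP in the gas phase for the 2-furyl member, 35.1 kcal/mol, is higher than that for the 1,3-dioxolan-2-yl member, 31.6 kcal/mol. As to magnitude, the blind forecast of 2.5 kcal/mol for the gap by which the 2-furyl member would lie below the other, both barriers taken in electronic energy above the reactant at its lowest located minimum at ωB97M-V/def2-TZVP//B3LYP-D3(BJ)/def2-SVP in the gas phase, came out 6.0 kcal/mol too large. Between the two members, the barrier in electronic energy above the reactant at its lowest located minimum at ωB97M-V/def2-TZVP//B3LYP-D3(BJ)/def2-SVP in the gas phase of the 2-furyl member lies 3.5 kcal/mol above that of the 1,3-dioxolan-2-yl member.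

By bond order is meant the Wiberg bond order in the IAO basis, by charge the IAO charge, at B3LYP-D3(BJ)/def2-SVP. C1 carries the varied group. The next bond to ask about is C1-C9. The share of its change in bond order that C1-C9 has made at the transition state of the 1,3-dioxolan-2-yl member, 17%, is smaller than that at the transition state of the 2-furyl member, 23%. The forming bond comes next: the two members are about the same in the share of its change in bond order that C1-C7 has made, the charge on C1, the charge on C9 and the charge on N4, all at the transition state. Turning to the bond at the diazo end, the share of its change in bond order that C7-N4 has made at the transition state of the 2-furyl member, 78%, is smaller than that at the transition state of the 1,3-dioxolan-2-yl member, 84%. Each member has its own ranking of bonds. At the transition state of the 1,3-dioxolan-2-yl member, C7-N4 is further along than C1-C7, and at the transition state of the 1,3-dioxolan-2-yl member, C1-C9 is less advanced than C7-N4. At the transition state of the 2-furyl member, C7-N4 is further along than C1-C7, and at the transition state of the 2-furyl member, C1-C9 is less advanced than C7-N4. Along the path, the transition state is early in both members. The optimised structures place a charge of -0.23 e on C7 at the transition state of the 1,3-dioxolan-2-yl member and a charge of -0.25 e on C7 at the transition state of the 2-furyl member. Where the step ends, the reaction energy in electronic energy between the separate, relaxed molecules of the two sides at ωB97M-V/def2-TZVP//B3LYP-D3(BJ)/def2-SVP in the gas phase for the 1,3-dioxolan-2-yl member, -35.0 kcal/mol, is lower than that for the 2-furyl member, -32.7 kcal/mol. For the level of the geometries, the barrier in electronic energy above the reactant at its lowest located minimum at B3LYP-D3(BJ)/def2-SVP in the gas phase for the 1,3-dioxolan-2-yl member, 43.2 kcal/mol, and that for the 2-furyl member, 43.0 kcal/mol, are about the same.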